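`O=[C:4]1[CH2:3][C@@:1](c2ccccc2)(c2ccc(Cl)cc2)[O:9]1`

Two bonds have to be broken, C3-C4 and C1-O9, in this step: `O=[C:4]1[CH2:3][C@@:1](c2ccccc2)(c2ccc(Cl)cc2)[O:9]1>>O=[C:4]=[O:9].Clc1ccc([C:1](c2ccccc2)=[CH2:3])cc1`. The step drawn here, read from left to right, is a loss of carbon dioxide from a beta-lactone ([2+2] cycloreversion to an alkene).

The starting material is a single molecule built on a four-membered ring of three carbons and one oxygen. C4 is the carbonyl carbon of that ring: it carries a double bond to an oxygen outside the ring, and its single bonds go to O9 and C3. C3 is a methylene carbon with two hydrogens, lying between C4 and C1. C1 closes the ring through O9 and carries two aryl groups, a plain phenyl ring and a phenyl ring with chlorine para to the point of attachment. With O9, C3 and those two different aryl groups on it, C1 is a stereocentre, and the drawing fixes its configuration.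

The right side has two separate molecules. One is carbon dioxide, made up of C4, O9 and the carbonyl oxygen of the starting material. The other is an alkene with both aryl groups on C1 and a methylene end at C3. No bond appears between atoms that were apart in the starting material. C3-C1 rises to a double bond, and C1 is no longer a stereocentre. O9-C4 rises to a double bond as well. C4 ends with two double bonds to oxygen and no bond to any carbon. O9, held by two carbons in the ring, ends with C4 as its only partner.

The two levels differ in how the energy is computed, not in the structures: the geometries are those of B3LYP-D3(BJ)/def2-SVP; by reaction energy is meant the difference between the separate, relaxed molecules of the two sides; electronic energies in the gas phase are used throughout. From B3LYP/def2-SVP to B3LYP-D3(BJ)/def2-SVP this step's reaction energy goes from -16.4 kcal/mol to -12.1 kcal/mol: a shift of +4.3 kcal/mol. Over 172 counted steps of this class, the same change of level shifts the reaction energy by +4.2 kcal/mol in the median, by +3.4 kcal/mol to +4.8 kcal/mol in eight of ten; this step is among those counted and lies inside that span. For a further step in this class, the estimate of the reaction energy at B3LYP-D3(BJ)/def2-SVP is the value at B3LYP/def2-SVP plus 4.2 kcal/mol; 0.8 kcal/mol is the margin (how far that span reaches from its median); what the margin covers is the shift's spread among the counted steps, not the error of either level. For this step the rule yields -16.4 kcal/mol plus 4.2 kcal/mol, that is -12.2 kcal/mol; at B3LYP-D3(BJ)/def2-SVP the calculation gives -12.1 kcal/mol, a gap of 0.1 kcal/mol, inside the margin.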